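Which bonds have to be made and broken in `C[C:1]1=[C:9](Cl)[C@@H:3]2CC[C@H:6]1[C:7]2=[O:5]>>C[C:1]1=[CH:6]CC[CH:3]=[C:9]1Cl.[C-:7]#[O+:5]`? C3-C7 and C6-C7 break, and no new bond joins two atoms that were apart. C3-C9 rises to a double bond. C1-C6 rises to a double bond. C9-C1 drops to a single bond. C7-O5 is drawn double on the left and triple on the right.

What does the reactant look like? `C[C:1]1=[C:9](Cl)[C@@H:3]2CC[C@H:6]1[C:7]2=[O:5]` is a bicyclic ketone with C3 and C6 as its bridgeheads. Three bridges run between them: C7 alone, carrying O5; the two methylene carbons; and the pair C9 and C1, joined by a double bond. C9 is bonded to C3, and C1 is bonded to C6. C1 bears the methyl group and C9 bears the chlorine. C3 and C6 each carry one hydrogen and are stereocentres as drawn.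

What is left once C7 is gone? Take C7 and O5 out, and C3 and C6 each lack one bond. The remaining skeleton is a ring of six atoms: C1, C9, C3, the two methylene carbons and C6. The two open valences are taken up inside that ring: C3 pairs with C9, C6 pairs with C1, and the double bond between C9 and C1 is given up. The result is the cyclohexadiene `C[C:1]1=[CH:6]CC[CH:3]=[C:9]1Cl`, in which C3-C9 and C1-C6 are the two double bonds, linked through C9-C1. The methyl group and the chlorine stay where they were, now on the two inner carbons of the diene, and C3 and C6 are its outer carbons.

What leaves? C3-C7 and C6-C7 share C7, so the carbonyl carbon departs with O5 still attached. The departing molecule is carbon monoxide, `[C-:7]#[O+:5]`, drawn with a formal negative charge on C7 and a formal positive charge on O5. One molecule gives two.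

How high is the barrier to this loss of C7 and O5?

Energies are electronic, at B3LYP-D3(BJ)/def2-SVP; the barrier is counted from the minimum at the reactant end of the path; each number in a solvent rests on single points at the gas-phase geometries and is set against the gas phase; 0.5 kcal/mol or less counts as about the same. The calculation finds a barrier of 35.3 kcal/mol in the gas phase for this extrusion.

For acetonitrile, the conductor-like model raises the barrier by 1.7 kcal/mol; SMD raises it by 2.7 kcal/mol. For toluene, the conductor-like model raises the barrier by 0.9 kcal/mol; SMD raises it by 2.1 kcal/mol. Acetonitrile leaves the barrier 0.8 kcal/mol above where toluene leaves it, both in the conductor-like model.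

By charge is meant the IAO charge. The labelled atoms are C1, C3, C6, C7, C9 and O5 as drawn in `C[C:1]1=[C:9](Cl)[C@@H:3]2CC[C@H:6]1[C:7]2=[O:5]`; C3-C7 and C6-C7 break at them, and C3-C9, C1-C6, C9-C1 and C7-O5 change their bond order. At the transition state the labelled atoms bear 0.43 e less charge, signs aside, than at the reactant end of the path. Take 100 steps computed alike whose labelled atoms bear over 0.10 e less charge, signs aside, at the transition state: acetonitrile in the conductor-like model lowers the barrier in 31 of them, leaves it about the same in 36 and raises it in 33; this step is among the 33 with the higher barrier; in SMD acetonitrile raises this step's barrier.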